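In `[O:1]=[C:2]=[CH:6][C:7](=[O:4])c1ccc(Cl)cc1` a para-chlorophenyl group sits on the ketone carbon C7, whose oxygen is O4; C7 is also bonded to C6, which carries one hydrogen and is joined to the ketene carbon C2, and C2 bears O1 through a double bond. In `[O:9]=[CH:10]C(F)(F)F` the aldehyde carbon C10 carries a trifluoromethyl group and one hydrogen, and its oxygen is O9. Apart from the aryl ring, neither reactant contains a ring. The reaction as drawn is `Clc1ccc([C:7]([CH:6]=[C:2]=[O:1])=[O:4])cc1.FC(F)(F)[CH:10]=[O:9]>>FC(F)(F)[C@@H:10]1[O:4][C:7](c2ccc(Cl)cc2)=[CH:6][C:2](=[O:1])[O:9]1`. As drawn, from left to right, this step is a [4+2] cycloaddition of an alpha-oxoketene with a carbonyl compound to a 1,3-dioxin-4-one.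

The chain O4, C7, C6, C2 supplies four atoms, with O4 and C2 as its ends, and the aldehyde supplies the two atoms C10 and O9. Two bonds form: O4-C10 joins the ketone oxygen to the aldehyde carbon, and C2-O9 joins the ketene carbon to the aldehyde oxygen. Within the chain, O4-C7 drops to a single bond, C7-C6 rises to a double bond, and C6-C2 drops to a single bond. In the aldehyde, C10-O9 drops to a single bond. The aryl group on C7 and the trifluoromethyl group on C10 each stand on a reacting atom, whereas C6 carries its hydrogen and C2 carries no group beyond O1. What is new in the product is a six-membered ring closed through O4-C10 and C2-O9: C10 now bears two ring oxygens beside the trifluoromethyl group and its hydrogen, C7 carries the aryl group on a ring double bond to C6, and C2 is a ring carbonyl carbon bearing O1.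

Geometries from B3LYP-D3(BJ)/def2-SVP; on them electronic energies in the gas phase, barriers from the complex of the two partners. The two molecules first bind to a complex that lies 7.2 kcal/mol below them at M06-2X/def2-TZVP; from the separated molecules the saddle point stands at 4.0 kcal/mol: the barriers here count from the complex, where the climb starts. This step's barrier is 11.2 kcal/mol at M06-2X/def2-TZVP and 9.9 kcal/mol at ωB97M-V/def2-TZVP: it moves by -1.3 kcal/mol. Among the 248 steps of its class computed alike the median move is -1.1 kcal/mol; between -1.5 kcal/mol and -0.7 kcal/mol lie eight of ten: this step lies inside that span. For a next step of this class computed alike: add the class's median to the barrier at M06-2X/def2-TZVP and allow for 0.4 kcal/mol: in eight of ten or more of these steps the sum lay that near the barrier at ωB97M-V/def2-TZVP. For this step too the sum came within the allowance: 10.1 kcal/mol, 0.2 kcal/mol from its barrier at ωB97M-V/def2-TZVP; with nothing added the two barriers lie 1.3 kcal/mol apart; this step is itself among the 248 steps counted.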